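`CC(=O)[CH:8]=[N+:5]=[N-:1].C/[CH:4]=[CH:9]/[N+](=O)[O-]`

Five atoms carry all the change in this step: C8, N5 and N1 of the diazo ketone `CC(=O)[CH:8]=[N+:5]=[N-:1]`, and C4 and C9 of the nitroalkene `C/[CH:4]=[CH:9]/[N+](=O)[O-]`. At the transition state these reacting atoms form a ring of five atoms, with the ketone's carbonyl group s-cis to the C8-N5 bond. C8 bears the acetyl group, C9 bears the nitro group, and C4 bears a methyl group. Two new bonds are made: C8-C9 forms, and N1-C4 forms. C9-C4 drops to a single bond, and C8-N5 drops to a single bond as well. What comes out is `CC(=O)[C@@H:8]1[N:5]=[N:1][C@H:4](C)[C@H:9]1[N+](=O)[O-]`, in which acetyl, nitro and methyl stand on three neighbouring ring carbons.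

How high is the saddle point for this ring closure? From where is the height counted? And what does the figure become when the same geometries are handed to another level of theory?

Before any energy, the convention: the level is ωB97M-V/def2-TZVP//B3LYP-D3(BJ)/def2-SVP in the gas phase and the energies are given in electronic energy, unless something else is named; a barrier is counted from the separated molecules. Under that convention the calculation gives a barrier of 16.9 kcal/mol in electronic energy above the separated molecules at ωB97M-V/def2-TZVP//B3LYP-D3(BJ)/def2-SVP in the gas phase.

Now the starting point of the count. Two molecules that meet need a place from which the climb is reckoned, and there is a second such place to choose. For the same saddle point the computed result is then a barrier of 24.2 kcal/mol in electronic energy above the complex of the two partners at ωB97M-V/def2-TZVP//B3LYP-D3(BJ)/def2-SVP in the gas phase.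

How far apart do the two zeros lie at the level that produced the geometries? There, counted from the complex of the two partners the barrier in electronic energy at B3LYP-D3(BJ)/def2-SVP in the gas phase is 10.1 kcal/mol higher than counted from the separated molecules. The depth of the complex is no sharp number here: in a double-zeta basis close partners borrow each other's basis functions, and that lowers both the complex and the transition state by a few kcal/mol against the separated molecules.

Next comes the level of theory, with the geometries kept as they are. The geometry's own level yields a barrier of 12.2 kcal/mol in electronic energy above the separated molecules at B3LYP-D3(BJ)/def2-SVP in the gas phase. Two of the other levels have their shift against it worked out. For one of them, in electronic energy in the gas phase, the change from B3LYP-D3(BJ)/def2-SVP to M06-2X/6-31G(d)//B3LYP-D3(BJ)/def2-SVP raises the barrier, counted from the separated molecules, by 1.1 kcal/mol. For the other, in electronic energy in the gas phase, the change from B3LYP-D3(BJ)/def2-SVP to ωB97X-D/def2-TZVP//B3LYP-D3(BJ)/def2-SVP raises the barrier, counted from the separated molecules, by 7.3 kcal/mol. Side by side the four values look like this: keeping the structures of the saddle point and of the minima on both sides as B3LYP-D3(BJ)/def2-SVP gave them, the barrier in electronic energy above the separated molecules in the gas phase is 12.2 kcal/mol at B3LYP-D3(BJ)/def2-SVP, 13.3 kcal/mol at M06-2X/6-31G(d), 19.5 kcal/mol at ωB97X-D/def2-TZVP and 16.9 kcal/mol at ωB97M-V/def2-TZVP.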